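`c1ccc(C[C:2](=[O:1])[CH2:7][SiH3:9])nc1`

A silyl group on C7 and a carbonyl oxygen, O1, on the neighbouring carbon C2 stand at the reacting atoms of `c1ccc(C[C:2](=[O:1])[CH2:7][SiH3:9])nc1>>c1ccc(C[C:2]([O:1][SiH3:9])=[CH2:7])nc1`. As drawn, from left to right, this step is a 1,3-shift of a silyl group from carbon to oxygen. The reactant is a ketone: C2 carries O1 by a double bond, O1 has C2 as its sole neighbour, and the two carbon neighbours of C2 are both methylene groups. One of these is C7, which bears Si9, a silicon atom with three hydrogens. The other methylene joins C2 to a pyridine ring, at the ring carbon next to the ring nitrogen. The product is a silyl enol ether, in which C7 is a terminal methylene and O1 bridges C2 and Si9. The new bond on the product side is Si9-O1, and the bond that is gone is Si9-C7: Si9 passes from C7 to O1, across the chain of C7, C2 and O1. Along that chain, C7-C2 rises to a double bond and C2-O1 drops to a single bond. Each side of the step is a neutral molecule. Electronic energies in the gas phase are used throughout; each reaction energy is taken between the reactant and the product, each at its lowest located minimum; one set of geometries, optimised at B3LYP-D3(BJ)/def2-SVP, serves both levels. At M06-2X/def2-TZVP this step's reaction energy is -8.6 kcal/mol; at ωB97M-V/def2-TZVP it is -5.7 kcal/mol: a shift of +2.9 kcal/mol. For this class (203 counted steps), the shift has its median at +2.9 kcal/mol; +2.5 kcal/mol to +3.4 kcal/mol holds eight of ten; this step, one of those counted, lies inside that span. On a further step of the class, add 2.9 kcal/mol to the value at M06-2X/def2-TZVP, and the result estimates that step's reaction energy at ωB97M-V/def2-TZVP, give or take 0.5 kcal/mol, that span's farthest reach from its median; the margin tells how well the one level can stand in for the other in this class, not how accurate either is. On this step -8.6 kcal/mol plus 2.9 kcal/mol gives -5.7 kcal/mol, which is the value computed at ωB97M-V/def2-TZVP to the tenth.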